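`C[C:4]1=[CH:7][CH:3]=[CH:6]C1.C[CH:8]=[O:5]>>C[C@@:4]12C[C@@H:6]([CH:3]=[CH:7]1)[O:5][C@@H:8]2C`

`C[C:4]1=[CH:7][CH:3]=[CH:6]C1.FC(F)(F)[CH:8]=[O:5]>>C[C@@:4]12C[C@@H:6]([CH:3]=[CH:7]1)[O:5][C@@H:8]2C(F)(F)F`

Read from left to right, both reactions drawn here are of one class: each is a hetero-Diels-Alder reaction of a diene with a heterodienophile.

The single change between the two structures is the group on C8: a methyl group in the methyl member, a trifluoromethyl group in the trifluoromethyl member. That group stands directly on an atom that takes a new bond. In both members the diene is the same methylcyclopentadiene, a five-membered carbon ring with the double bonds C4-C7 and C3-C6, a methyl group on C4 and a methylene carbon closing the ring between C4 and C6. The heterodienophile is an aldehyde: acetaldehyde in the methyl member, trifluoroacetaldehyde in the trifluoromethyl member, each with the double bond C8-O5. No bond breaks as drawn. Two bonds form, C4-C8 and C6-O5. C4-C7 drops to a single bond, C3-C6 drops to a single bond, C8-O5 drops to a single bond, and C7-C3 rises to a double bond. Each product is a bicycle: a six-membered ring of C4, C7, C3, C6, O5 and C8, bridged between C4 and C6 by the methylene carbon. In it C4 carries the methyl group of the diene, and C8, bonded to O5, carries a hydrogen and the varied group.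

The barriers are told in electronic energy, in the gas phase; the energies at both levels rest on the geometries optimised at B3LYP-D3(BJ)/def2-SVP; gaps of 1.0 kcal/mol or less are left uncalled; the zero of both barriers is the separated molecules. At B3LYP-D3(BJ)/def2-SVP one finds a barrier of 20.1 kcal/mol for the methyl member and of 8.6 kcal/mol for the trifluoromethyl member, a gap of 11.5 kcal/mol with the trifluoromethyl member as the lower. The barriers at B3LYP-D3(BJ)/def2-TZVP are 23.8 kcal/mol for the methyl member and 14.1 kcal/mol for the trifluoromethyl member, a gap of 9.7 kcal/mol with the trifluoromethyl member as the lower. Going from B3LYP-D3(BJ)/def2-SVP to B3LYP-D3(BJ)/def2-TZVP, the barrier of the methyl member moves by +3.7 kcal/mol, that of the trifluoromethyl member by +5.5 kcal/mol; the gap between the two, counted as the trifluoromethyl member's barrier less the methyl member's, changes from -11.5 kcal/mol to -9.7 kcal/mol, by 1.8 kcal/mol. With 509 pairs of 516 reactions of this class counted, the sizes of the moves have these medians: 3.8 kcal/mol for a barrier, 0.3 kcal/mol for a gap; for eight of ten gaps the move is 0.9 kcal/mol or less; the order that is called at B3LYP-D3(BJ)/def2-SVP, in 357 pairs, stands at B3LYP-D3(BJ)/def2-TZVP in 334, is turned round in 1 and is too close to call in 22; the count holds this pair too. As for a further pair of this class, the gap at B3LYP-D3(BJ)/def2-TZVP is estimated as the gap at B3LYP-D3(BJ)/def2-SVP, plus or minus 0.9 kcal/mol in eight cases of ten; against a gap's 0.3 kcal/mol, a barrier's own median move is 3.8 kcal/mol: twice as much or more; none of these numbers says how accurate either level is. This pair's gap moves by 1.8 kcal/mol, beyond the 0.9 kcal/mol that eight of ten keep; the trifluoromethyl member has the lower barrier at B3LYP-D3(BJ)/def2-SVP and at B3LYP-D3(BJ)/def2-TZVP alike: the order holds.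

How often such an estimate holds was counted on some computed cases of the class; for further cases it may hold less often.

The members are compared by their exo transition states, and the endo ones are left out.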